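Student: Which bonds have to be made and broken in this step, and between which atoms?

Tutor: Let us write the step down: `CC(=O)Oc1ccc([C:1]2=[CH:3][C:8](=[O:10])[C:5](=[O:4])[O:6]2)cc1>>CC(=O)Oc1ccc([C:1]([CH:3]=[C:8]=[O:10])=[O:6])cc1.[C-:5]#[O+:4]`. The step drawn here, read from left to right, is a loss of carbon monoxide from a furan-2,3-dione to an alpha-oxoketene. Two bonds break, O6-C5 and C5-C8, and both of them end at C5. No pair of atoms that stands unbonded in the reactant becomes bonded, so what has to be made is multiple bonds between atoms that are already joined.

Look at what those atoms carry in `CC(=O)Oc1ccc([C:1]2=[CH:3][C:8](=[O:10])[C:5](=[O:4])[O:6]2)cc1`. It holds a five-membered ring of four carbons and one oxygen: C1, C3, C8, C5, O6, closing back on C1. C1 and C3 share the ring's one carbon-carbon double bond. C1 also bears O6 and a benzene ring whose para position carries an acetoxy group, and that group stands outside the bonds that change. C3 bears one hydrogen. C8 is a ketone carbon with O10 on it by a double bond, and it is bonded to C3 and C5. C5 is the lactone carbonyl carbon, double-bonded to O4 and single-bonded to O6, so C8 and C5 make two adjacent carbonyl groups in the ring.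

With both bonds to C5 broken, C5 and O4 make up `[C-:5]#[O+:4]`, and C5-O4 becomes the triple bond drawn there. The other fragment, `CC(=O)Oc1ccc([C:1](=[O:6])[CH:3]=[C:8]=[O:10])cc1`, is an open chain. O6-C1 rises to a double bond, making C1 a ketone carbon that bears O6, the aryl group and C3. C3-C1 drops to a single bond and C8-C3 rises to a double bond, so C3 keeps its hydrogen and C8 bears C3 and O10, each by a double bond, as the ketene end of the chain.

In this class one molecule passes through the saddle point; level, geometries and harmonic frequencies: B3LYP-D3(BJ)/def2-SVP, gas phase; both barriers count from the reactant at its lowest located minimum. Zero-point energy is what a molecule's vibrations keep at absolute zero; a barrier takes in its change from starting point to saddle point. This reaction's barrier: 28.5 kcal/mol in electronic energy, 25.8 kcal/mol with zero-point energy; the correction is -2.7 kcal/mol. Four in five of 313 counted reactions of the class show a correction from -3.0 kcal/mol to -2.5 kcal/mol, median -2.8 kcal/mol. For a further reaction of the class: its electronic barrier less 2.8 kcal/mol, margin 0.3 kcal/mol: enough in at least four of five counted reactions. Here: 28.5 kcal/mol less 2.8 kcal/mol leaves 25.7 kcal/mol, against 25.8 kcal/mol computed: 0.1 kcal/mol apart, inside the margin.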